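`O=[S:2]1(=O)[CH2:5][C:3](c2ccccc2)=[C:8](C(F)(F)F)[CH2:1]1`

Which groups sit on the reacting atoms? The starting material is a five-membered ring of one sulfur and four carbons. S2 carries two oxo oxygens and is bonded to two methylene carbons, C5 and C1. Between those two methylene carbons stands the ring's double bond, joining C3 and C8. C3, the neighbour of C5, bears a phenyl group. C8, the neighbour of C1, bears a trifluoromethyl group.

Are the two sulfur-carbon bonds of the ring alike as drawn? Each is a single bond from S2 to a methylene carbon, and they differ in the neighbour of that carbon: C5 is joined to the carbon with the phenyl group, C1 to the carbon with the trifluoromethyl group.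

What is the step? As drawn it is `O=[S:2]1(=O)[CH2:5][C:3](c2ccccc2)=[C:8](C(F)(F)F)[CH2:1]1>>O=[S:2]=O.FC(F)(F)[C:8]([C:3](c1ccccc1)=[CH2:5])=[CH2:1]`. One ring opens into two molecules, sulfur dioxide `O=S=O` and the diene `C=C(C(=C)C(F)(F)F)c1ccccc1`.

Which bonds change? Two bonds break and none forms: C5-S2 breaks and C1-S2 breaks. Three bonds change order: C5-C3 rises to a double bond, C8-C1 rises to a double bond, and C3-C8 drops to a single bond.

What stays in place? S2 keeps both its oxygens. The four carbons C5, C3, C8 and C1 stay linked in the same sequence, now as an open chain. C5 and C1 keep their two hydrogens each and become the methylene ends of the diene. The phenyl group stays on C3 and the trifluoromethyl group on C8, the two inner carbons of the diene.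

How high is the barrier of this step, and how far does it differ from one setting to the next?

No structure was relaxed in a solvent: each number there rests on single points at the gas-phase geometries and is set against the gas phase; energies are electronic, at B3LYP-D3(BJ)/def2-SVP, the barrier counted from the minimum at the reactant end of the path; 0.5 kcal/mol or less counts as about the same. The calculation finds a barrier of 20.3 kcal/mol in the gas phase. The reactant end of this path is the ring as drawn, with S2 bonded to both C5 and C1. With the conductor-like model, acetonitrile raises the barrier by 1.5 kcal/mol; toluene raises it by 1.0 kcal/mol. With SMD, acetonitrile raises the barrier by 1.9 kcal/mol; toluene raises it by 1.3 kcal/mol. Which of the two continuum models is used, the conductor-like one or SMD, moves the barrier by no more than 0.5 kcal/mol for either solvent.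

What happens to the charges along the way? By charge is meant the IAO charge. The labelled atoms are S2 and the four ring carbons C5, C3, C8 and C1 as drawn: at them C5-S2 and C1-S2 break, C5-C3 and C8-C1 rise to double bonds, and C3-C8 drops to a single bond. Signs aside, the labelled atoms bear 0.67 e less charge at the transition state than at the reactant end of the path. Of every 100 steps computed alike whose labelled atoms bear over 0.10 e less charge, signs aside, at the transition state, acetonitrile in the conductor-like model lowers the barrier in 31, leaves it about the same in 35 and raises it in 34: this step is one of the 34 with the higher barrier; in SMD acetonitrile raises this step's barrier. With the geometries unchanged, a better level, ωB97M-V/def2-TZVP, gives this step a gas-phase barrier of 34.6 kcal/mol.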